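The ring of reacting atoms at the saddle point of `C[C:8](C)=[N+:7]=[N-:4].C[C:3]([N+](=O)[O-])=[CH2:1]>>C[C:8]1(C)[N:7]=[N:4][CH2:1][C@@:3]1(C)[N+](=O)[O-]` has five members: C8, N7 and N4 of the diazo compound `C[C:8](C)=[N+:7]=[N-:4]`, and C1 and C3 of the nitroalkene `[CH2:1]=[C:3](C)[N+](=O)[O-]`. In the diazo compound, C8 carries two methyl groups and a double bond to N7; N7 bears a formal positive charge, and the terminal N4 bears a formal negative charge. This chain of three atoms has two ends, C8 and N4. In the nitroalkene, C3 carries a methyl group, a nitro group and a double bond to C1, and C1 is a terminal methylene carbon with two hydrogens. Three atoms and two atoms make five, so one ring closes. Which end of the chain meets which carbon? The product as drawn answers that: C8 is joined to C3, and N4 is joined to C1. So C8-C3 forms and N4-C1 forms, two new bonds in the same step. C8-N7 drops to a single bond, and C3-C1 drops to a single bond. The nitrogen pair N7 and N4 is drawn with a double bond on both sides of the arrow, and its formal charges are absent from the product. The product is a pyrazoline, a ring of five atoms in the sequence C8, N7, N4, C1, C3. C8 keeps both methyl groups, and C3 keeps its methyl and nitro groups, so neither ring carbon bears a hydrogen. C1 remains a methylene carbon, now standing between N4 and C3. The nitro group is a substituent on C3, and none of its bonds changes. C3 carries four different groups in the product, so it is a stereocentre. How high is the barrier to this ring closure?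

Energies are electronic, at B3LYP-D3(BJ)/def2-SVP; the barrier is counted from the complex of the two partners; each number in a solvent rests on single points at the gas-phase geometries and is set against the gas phase; 0.5 kcal/mol or less counts as about the same. For this step the calculation finds a barrier of 12.8 kcal/mol in the gas phase. Acetonitrile lowers the barrier by 1.6 kcal/mol in the conductor-like model and lowers it by 1.5 kcal/mol in SMD. Toluene lowers the barrier by 0.8 kcal/mol in the conductor-like model and lowers it by 0.6 kcal/mol in SMD. In the conductor-like model the barrier comes out 0.8 kcal/mol lower in acetonitrile than in toluene. The charges are IAO charges. The labelled atoms are C8, N7 and N4 of the diazo compound and C1 and C3 of the nitroalkene, and at them C8-C3 and N4-C1 form while C8-N7 and C3-C1 drop to single bonds. At the transition state the labelled atoms bear 0.22 e less charge, signs aside, than at the reactant end of the path. Of every 100 steps computed alike whose labelled atoms bear over 0.10 e less charge, signs aside, at the transition state, acetonitrile in the conductor-like model lowers the barrier in 31, leaves it about the same in 35 and raises it in 34: this step is one of the 31 with the lower barrier; in SMD acetonitrile lowers this step's barrier.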